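What has to break in `O=[c:1]1[o:3][c:5](-c2ccccc2)[n:9][n:7]1C(F)(F)F>>O=[C:1]=[O:3].FC(F)(F)[N-:7][N+:9]#[C:5]c1ccccc1`? Two bonds of the five-membered ring have to go: C5-O3 and N7-C1. No bond between separate atoms is drawn as new. What does each fragment keep? One fragment holds C1, O3 and the exocyclic oxygen. C1-O3 rises to a double bond. The other holds N7 with the trifluoromethyl group, N9, and C5 with the phenyl group. C5-N9 is drawn there as a triple bond, with a positive formal charge on N9 and a negative one on N7. As drawn, from left to right, this step is a loss of carbon dioxide from a 1,3,4-oxadiazol-2(3H)-one to a nitrile imine.

Before any number can be weighed, its source has to be known. The saddle point and the minima on both sides were optimised at B3LYP-D3(BJ)/def2-SVP in gas phase. How high is the barrier at that level? What do other levels give on these geometries? And how far does each stand from the geometry's own level? Energies are given in electronic energy at B3LYP-D3(BJ)/def2-SVP in the gas phase, unless something else is named, and a barrier is counted from the reactant at its lowest located minimum.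

The starting figure for the loss of the two ring bonds is a barrier of 49.6 kcal/mol in electronic energy above the reactant at its lowest located minimum at B3LYP-D3(BJ)/def2-SVP in the gas phase. Three single-point levels come next. The first of them brings a barrier of 49.6 kcal/mol in electronic energy above the reactant at its lowest located minimum at B3LYP/def2-SVP//B3LYP-D3(BJ)/def2-SVP in the gas phase. With another basis set, the calculation arrives at a barrier of 49.3 kcal/mol in electronic energy above the reactant at its lowest located minimum at B3LYP-D3(BJ)/6-31G(d)//B3LYP-D3(BJ)/def2-SVP in the gas phase. With another functional, the saddle point stands at a barrier of 56.5 kcal/mol in electronic energy above the reactant at its lowest located minimum at PBE0-D3(BJ)/def2-SVP//B3LYP-D3(BJ)/def2-SVP in the gas phase.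

What about the two sides of the step as separate molecules? At the geometry's own level, the step carries a 35.8 kcal/mol reaction energy in electronic energy between the separate, relaxed molecules of the two sides at B3LYP-D3(BJ)/def2-SVP in the gas phase. The first single-point level assigns it a 31.1 kcal/mol reaction energy in electronic energy between the separate, relaxed molecules of the two sides at B3LYP/def2-SVP//B3LYP-D3(BJ)/def2-SVP in the gas phase. The second assigns a 37.2 kcal/mol reaction energy in electronic energy between the separate, relaxed molecules of the two sides at B3LYP-D3(BJ)/6-31G(d)//B3LYP-D3(BJ)/def2-SVP in the gas phase. The third assigns a 43.4 kcal/mol reaction energy in electronic energy between the separate, relaxed molecules of the two sides at PBE0-D3(BJ)/def2-SVP//B3LYP-D3(BJ)/def2-SVP in the gas phase.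

That leaves the question of distance from the geometry's own level, taken in the same order. For the level with the same basis set and the first functional, going from B3LYP-D3(BJ)/def2-SVP to B3LYP/def2-SVP//B3LYP-D3(BJ)/def2-SVP, in electronic energy in the gas phase, moves the barrier, counted from the reactant at its lowest located minimum, by 0.0 kcal/mol, which counts as about the same. Turning to the change of basis set, going from B3LYP-D3(BJ)/def2-SVP to B3LYP-D3(BJ)/6-31G(d)//B3LYP-D3(BJ)/def2-SVP, in electronic energy in the gas phase, moves the barrier, counted from the reactant at its lowest located minimum, by 0.3 kcal/mol, which counts as about the same. Finally, for the change of functional, going from B3LYP-D3(BJ)/def2-SVP to PBE0-D3(BJ)/def2-SVP//B3LYP-D3(BJ)/def2-SVP, in electronic energy in the gas phase, raises the barrier, counted from the reactant at its lowest located minimum, by 6.9 kcal/mol.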